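All the forecaster had in hand was a drawing: the two molecules, the product, the bonds that change, and the level and medium of the calculation. It had no energy, no length and no charge from that calculation. The drawing is this: `O=[N+]([O-])/[CH:9]=[CH:4]/[CH:2]=[CH2:5].C[C:8](C)=[CH:6]C=O>>C[C:8]1(C)[C@H:9]([N+](=O)[O-])[CH:4]=[CH:2][CH2:5][C@H:6]1C=O`. The step drawn here, read from left to right, is a Diels-Alder reaction. Partner A is `[CH2:5]=[CH:2]/[CH:4]=[CH:9]/[N+](=O)[O-]`, which bears C2, C4, C5 and C9, and partner B is `C[C:8](C)=[CH:6]C=O`, which bears C6 and C8.

Read the drawing atom by atom. Partner A is a chain of four carbons. C5 is its bare methylene end, C2 and C4 are its two inner carbons, and C9 at the other end carries the nitro group. Partner B has a double bond between C6 and C8. C6 carries the formyl group and C8 carries two methyl groups. Two bonds form, C5-C6 and C9-C8, and they close a six-membered ring. In the product C2-C4 rises to a double bond, while C5-C2, C4-C9 and C6-C8 each drop to a single bond. The substituents stay where they were, so C8 ends up as a ring carbon with two methyl groups next to C9 with its nitro group, and C6 with its formyl group sits next to the methylene carbon C5.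

From these structures the forecaster reasoned that the nitro group would leave partner A short of electrons and that the formyl group would do the same to partner B. The forecaster thought the two methyl groups on C8 were the only donor present. It reasoned that neither partner would be well set up to push electrons to the other. The forecaster expected the barrier to come from that poor pairing and from the cost of bringing two molecules together. The forecaster judged C9-C8 the worst contact, since C8 would become a quaternary carbon with two methyl groups and C9 carried the nitro group. It expected that bond to stay stretched out at the transition state. It expected the C5-C6 bond at the methylene end to be a normal partly formed bond. The forecaster concluded that the transition state would be central, since one bond would be advanced and the other would be barely begun.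

Now the calculation. The path has a single stage. Its transition state is exo, with the formyl group s-cis to the C6-C8 double bond, and the reacting atoms form a ring of six atoms.

Take the bond at the methylene end. The optimised structure has a C5-C6 distance of 2.18 Å at the transition state. The forecast of 2.10 Å for C5-C6 came out 0.08 Å too short, which counts as a hit. Next comes the bond between the carbon with the nitro group and the carbon with two methyl groups. At the saddle point the calculation has a C9-C8 distance of 2.34 Å. The forecast of 2.60 Å for C9-C8 came out 0.26 Å too long. The finished ring has a C5-C6 distance of 1.53 Å at the product end of the path and a C9-C8 distance of 1.56 Å.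

For a second measure, by bond order is meant the Wiberg bond order in the IAO basis, by charge the IAO charge, at B3LYP-D3(BJ)/def2-SVP. The transition state has C5-C6 with a bond order of 0.39 at the transition state and C9-C8 with a bond order of 0.30. Inside partner A it shows C2-C4 with a bond order of 1.42, C5-C2 with a bond order of 1.45 and C4-C9 with a bond order of 1.42. Inside partner B it shows C6-C8 with a bond order of 1.36. On the scale from start to finish, C5-C6 stands at 39% of its change in bond order, and C9-C8 stands at 32% of its change in bond order. On average the two forming bonds stand at 35% of their change in bond order, and the calculation assigns a synchronicity of 0.90 at the transition state. The blind forecast that the transition state would be central does not hold: this is an early transition state.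

From here on energies come in. Unless something else is named, barriers are counted from the separated molecules and given in free energy (harmonic, 1 M), in the gas phase, at ωB97X-D/def2-TZVP//B3LYP-D3(BJ)/def2-SVP. Partner A has the HOMO of partner A at -7.6 eV at B3LYP-D3(BJ)/def2-SVP and the LUMO of partner A at -2.9 eV at B3LYP-D3(BJ)/def2-SVP. Partner B has the HOMO of partner B at -6.8 eV at B3LYP-D3(BJ)/def2-SVP and the LUMO of partner B at -1.7 eV at B3LYP-D3(BJ)/def2-SVP. The gap from the HOMO of partner B to the LUMO of partner A at B3LYP-D3(BJ)/def2-SVP, 3.9 eV, is smaller than the gap from the HOMO of partner A to the LUMO of partner B at B3LYP-D3(BJ)/def2-SVP, 5.8 eV. As for the charge, partner B has given up 0.06 e of charge at the transition state, and partner A has taken up 0.06 e of charge at the transition state.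

Over the whole step the calculation has a reaction energy of -22.6 kcal/mol in free energy (harmonic, 1 M) between the separate, relaxed molecules of the two sides at ωB97X-D/def2-TZVP//B3LYP-D3(BJ)/def2-SVP in the gas phase. The cost of the climb can be split by partner. The electronic distortion energy of partner A at B3LYP-D3(BJ)/def2-SVP in the gas phase, 20.8 kcal/mol, is larger than that of partner B, 13.7 kcal/mol. Against that stands an electronic interaction energy of -21.4 kcal/mol between the two distorted partners at the transition state at B3LYP-D3(BJ)/def2-SVP in the gas phase. The 20.8 kcal/mol of electronic energy to distort partner A, the 13.7 kcal/mol of electronic energy to distort partner B and the electronic interaction energy of -21.4 kcal/mol between them add up to the barrier of 13.1 kcal/mol in electronic energy above the separated molecules at B3LYP-D3(BJ)/def2-SVP in the gas phase. Last comes a 36.0 kcal/mol barrier in free energy (harmonic, 1 M) above the separated molecules at ωB97X-D/def2-TZVP//B3LYP-D3(BJ)/def2-SVP in the gas phase. The blind forecast of 34.0 kcal/mol for the barrier in free energy (harmonic, 1 M) above the separated molecules at ωB97X-D/def2-TZVP//B3LYP-D3(BJ)/def2-SVP in the gas phase came out 2.0 kcal/mol too low, which counts as a hit.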